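What has to be made and broken in `COC(=O)[CH:1]=[N+:2]=[N-:8].COB(OC)[C:7]#[CH:9]>>COB(OC)[C:7]1=[CH:9][C@@H:1](C(=O)OC)[N:2]=[N:8]1`, and how far does its barrier move between two kinds of calculation?

Two bonds have to be made, C1-C9 and N8-C7, and none is broken outright: C1-N2 drops to a single bond, and the triple bond C9-C7 drops to a double bond. As drawn, from left to right, this step is a 1,3-dipolar cycloaddition of a diazo compound to an alkyne. The diazo compound is a methyl ester. Its C1 carries one hydrogen and the ester group and is double-bonded to N2, which bears the positive formal charge, while the terminal N8 bears the negative one. The alkyne has a hydrogen on C9 and, on C7, a boron atom with two methoxy groups. New in the product is a five-membered ring of C1, N2, N8, C7 and C9, with no formal charges on it. C1 is now a saturated carbon with its hydrogen and ester group, bonded to N2 and C9, and N8 is bonded to C7, the boron-bearing end of the ring's carbon-carbon double bond.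

Counted from the complex of the two partners: electronic energies, gas phase, geometries from B3LYP-D3(BJ)/def2-SVP throughout. +0.7 kcal/mol: by so much this step's barrier moves from B3LYP-D3(BJ)/def2-SVP, 19.4 kcal/mol, to B3LYP-D3(BJ)/def2-TZVP, 20.1 kcal/mol. The median move among 54 steps of its class computed alike is +0.7 kcal/mol; eight of ten of those steps lie between 0.0 kcal/mol and +1.2 kcal/mol: this step lies inside that span. The B3LYP-D3(BJ)/def2-TZVP barrier of a next step computed alike is estimated from its B3LYP-D3(BJ)/def2-SVP barrier by adding the class's median, and 0.7 kcal/mol is the allowance: for eight of ten or more of the counted steps the allowance was enough. With nothing added this step's barriers at B3LYP-D3(BJ)/def2-SVP and at B3LYP-D3(BJ)/def2-TZVP lie 0.7 kcal/mol apart; once the median is added the distance is 0.0 kcal/mol (the sum: 20.1 kcal/mol): within the allowance. This step belongs to the 54 steps counted.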